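Which bonds change when this amine oxide comes apart, and what does each reacting atom bear at the end?

Let us read the groups on the reacting atoms straight off the drawing: `COC(=O)[C@H:6]([CH3:3])[N+:4](C)(C)[O-:7]>>COC(=O)[CH:6]=[CH2:3].C[N:4](C)[OH:7]`.

As drawn, from left to right, this step is a Cope elimination.

The reactant is the methyl ester of a three-carbon acid. C6, its stereocentre, carries one hydrogen, the ester group, the methyl carbon C3 and the nitrogen N4. N4 bears two methyl groups as well as O7; it has a formal positive charge and O7 a formal negative charge, and the molecule as a whole is neutral. C3 has three hydrogens, and one of them is named H3. The reacting atoms are linked in a chain that runs from O7 through N4 and C6 to C3 and on to H3.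

H3-O7 forms, H3-C3 breaks and C6-N4 breaks. C3-C6 rises to a double bond. Two molecules come out of the step. One is `[CH2:3]=[CH:6]C(=O)OC`, in which C3 is now a methylene end and C6 bears one hydrogen and the ester group on the new double bond. The other is `C[N:4](C)[OH:7]`, in which O7 now bears the former H3, and N4 and O7 carry no formal charge.

The two barriers are taken from the reactant at its lowest located minimum; one level serves throughout, B3LYP-D3(BJ)/def2-SVP, for geometries and harmonic frequencies too; free energies are for an ideal gas at 1 atm, 298.15 K; in this class one molecule passes through the saddle point. Three terms lead from the electronic barrier to the free energy of activation: zero-point energy, thermal enthalpy, and minus the temperature times the entropy, each as a change. The correction of -3.8 kcal/mol carries this step's electronic barrier, 12.8 kcal/mol, to the barrier in free energy, 9.0 kcal/mol. 86 steps of the class are counted: their median correction is -4.5 kcal/mol, and four of five run from -5.5 kcal/mol to -3.5 kcal/mol; this step's correction lies inside that range. Expect a further step's barrier in free energy to be its electronic barrier less 4.5 kcal/mol, with a margin of 1.0 kcal/mol, as in at least four of five counted steps of the class. Here: 8.3 kcal/mol with the median correction, 9.0 kcal/mol by the calculation: 0.7 kcal/mol apart, inside the margin. With the geometries unchanged, a better level, ωB97M-V/def2-TZVP, gives this step an electronic barrier of 24.7 kcal/mol.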